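Reading the structures as drawn, `C[Si:2](C)(C)[CH2:6][C:8](c1ccc(C#N)cc1)=[O:4]>>C[Si:2](C)(C)[O:4][C:8](c1ccc(C#N)cc1)=[CH2:6]`, the groups at the reacting atoms are plain: three methyl groups on silicon, a methylene carbon next to the silicon, and a ketone with an aryl ring on its carbon. As drawn, from left to right, this step is a 1,3-shift of a silyl group from carbon to oxygen.

The reactant, `C[Si:2](C)(C)[CH2:6][C:8](=[O:4])c1ccc(C#N)cc1`, is a ketone with a silyl group on the carbon next to the carbonyl. Si2 carries its three methyl groups and one bond to C6. C6 is a methylene carbon with two hydrogens, bonded to Si2 and to C8. C8 is the carbonyl carbon: it is double-bonded to O4, single-bonded to C6, and its third bond goes to a benzene ring. That ring has six carbons and carries a cyano group at the position opposite C8. O4 has one neighbour in the reactant, C8.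

Four bonds change between the labelled atoms. Si2-C6 breaks. Si2-O4 forms. C6-C8 rises to a double bond, and C8-O4 drops to a single bond. The three methyl groups stay on silicon, and the ring with its cyano group stays on C8.

The product, `[CH2:6]=[C:8]([O:4][Si:2](C)(C)C)c1ccc(C#N)cc1`, is a silyl enol ether. What is new in it is the link from silicon to oxygen: O4 now bears the silyl group and joins Si2 to C8, while C6 is a methylene end, double-bonded to C8, which keeps the aryl ring.

Both barriers count from the reactant at its lowest located minimum, at B3LYP-D3(BJ)/def2-SVP in the gas phase, with geometries and harmonic frequencies of that level; in this class one molecule passes through the saddle point. The energy that vibrations keep at absolute zero, the zero-point energy, differs between starting point and saddle point: that difference is added. This reaction's barrier: 34.0 kcal/mol in electronic energy, 32.9 kcal/mol with zero-point energy; the correction is -1.1 kcal/mol. 135 reactions of the class are counted: their median correction is -1.0 kcal/mol, and four of five run from -1.2 kcal/mol to -0.8 kcal/mol. Taking 1.0 kcal/mol off the electronic barrier of each of these reactions gave the one with zero-point energy to within 0.2 kcal/mol in at least four cases in five: the margin to keep. Here: 33.0 kcal/mol with the median correction, 32.9 kcal/mol by the calculation: 0.1 kcal/mol apart, inside the margin.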